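A: Start from `CC[c:6]1[cH:4][cH:10][cH:2][c:7]([O:11][CH2:8][CH:12]=[CH2:5])[cH:3]1>>CC[C:6]1=[CH:4][CH:10]=[CH:2][C:7](=[O:11])[C@H:3]1[CH2:5][CH:12]=[CH2:8]`. The oxygen O11 sits on the ring carbon C7 and carries the allyl chain: C8 is bonded to O11, then comes C12, then the methylene end C5. The ethyl group sits on C6.

B: What stands next to C7?

A: Two ring carbons, C2 and C3, each with one hydrogen. C3 lies between C7 and C6, so it has the ethyl-bearing carbon on its other side. C2 has C10 there.

B: Which of them does the chain reach as drawn?

A: C3. The methylene end C5 is bonded to it in the product: C3-C5 forms and O11-C8 breaks. The allyl chain now hangs from its other end, with C8 as the new methylene end.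

B: What happens to the double bond of the chain?

A: C12-C5 drops to a single bond and C8-C12 rises to a double bond.

B: And the oxygen, once it has parted from C8?

A: C7-O11 rises to a double bond, so O11 ends the step as a ketone oxygen.

B: What becomes of the ring?

A: It stays six-membered, but it is a benzene ring no longer. C3 holds its hydrogen, C5 and two ring carbons by four single bonds, so C3-C7 and C6-C3 each drop to a single bond. C4-C6 and C2-C10 rise to double bonds, and C10-C4 and C2-C7 drop to single bonds. The product is a cyclohexadienone, with the ethyl group still on C6.

B: What shape do the reacting atoms take at the saddle point?

A: Six of them, C3, C7, O11, C8, C12 and C5, form a ring, a chair, and the bonds C2-C10, C10-C4, C4-C6 and C6-C3 lie outside it.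

B: How high is this step?

A: Each number in a solvent rests on single points at the gas-phase geometries, in electronic energy at B3LYP-D3(BJ)/def2-SVP, and is set against the gas phase; the barrier is counted from the minimum at the reactant end of the path; up to 0.5 kcal/mol counts as about the same. For this rearrangement the calculation gives a barrier of 33.2 kcal/mol in the gas phase.

B: In acetonitrile the conductor-like model lowers the barrier by 1.8 kcal/mol and SMD lowers it by 1.1 kcal/mol.

A: In toluene the conductor-like model lowers the barrier by 1.0 kcal/mol and SMD lowers it by 0.5 kcal/mol: the second counts as about the same as in the gas phase.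

B: In the conductor-like model the barrier comes out 0.8 kcal/mol lower in acetonitrile than in toluene.

A: Charges are IAO charges.

B: The labelled atoms as drawn are the ring carbons C2, C3, C4, C6, C7 and C10, the oxygen O11 and the chain carbons C8, C12 and C5; at them C3-C5 forms, O11-C8 breaks, C7-O11, C8-C12, C2-C10 and C4-C6 rise to double bonds, and C3-C7, C6-C3, C12-C5, C10-C4 and C2-C7 drop to single bonds.

A: The labelled atoms bear 0.21 e more charge, whatever its sign, at the transition state than at the reactant end of the path. In every 100 steps computed alike whose labelled atoms bear over 0.10 e more charge, signs aside, at the transition state, acetonitrile in the conductor-like model lowers the barrier in 64, raises it in 16 and leaves it about the same in 20: this step belongs to the 64 with the lower barrier; in SMD acetonitrile lowers this step's barrier.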